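Here is the step as drawn, `C1CC1[C:8]#[N+:9][O-:5].CC[C:6]#[C:4]C>>CC[c:6]1[o:5][n:9][c:8](C2CC2)[c:4]1C`; what sits at its labelled atoms? On the left, a cyclopropyl group stands on C8, and C8 is triply bonded to N9, which carries a formal plus charge and holds O5, with a formal minus charge. The other molecule is an internal alkyne, with C4 and C6 as its two triply bonded carbons: a methyl group on C4, an ethyl group on C6. The step drawn here, read from left to right, is a 1,3-dipolar cycloaddition of a nitrile oxide to an alkyne. What do you find on the right? One molecule, an isoxazole, whose five-membered ring runs O5, N9, C8, C4, C6 and closes back to O5. Which bonds are new? Two: C8-C4 forms, and O5-C6 forms. Which are gone? None of the drawn links between atoms is lost; C8-N9 and C4-C6 are drawn triple on the left and stand as ring bonds on the right. The formal charges on N9 and O5 are gone. And the substituents? You find the ethyl group next to the ring oxygen, and the methyl group next to the ring carbon that bears the cyclopropyl group. By reaction energy is meant the difference between the separate, relaxed molecules of the two sides; both levels are run on one set of geometries, from B3LYP-D3(BJ)/def2-SVP; the energies are electronic, in the gas phase. This step's reaction energy reads -80.2 kcal/mol at B3LYP-D3(BJ)/def2-SVP and -83.5 kcal/mol at ωB97M-V/def2-TZVP; that is a shift of -3.3 kcal/mol. Among the 231 steps counted for this class, the median shift is -3.5 kcal/mol and eight of ten fall between -4.5 kcal/mol and -2.6 kcal/mol; this step, one of those counted, lies inside that span. For a further step of this class, its reaction energy at B3LYP-D3(BJ)/def2-SVP less 3.5 kcal/mol stands for the one at ωB97M-V/def2-TZVP; 1.0 kcal/mol is the margin, that span's farthest reach from its median; such a margin covers the move from one level to the other and says nothing of the error left at the second. Applied to this step, the rule turns -80.2 kcal/mol into -83.7 kcal/mol (less 3.5 kcal/mol), where ωB97M-V/def2-TZVP gives -83.5 kcal/mol, 0.2 kcal/mol away, inside the margin.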